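Student: How far along its path does the saddle point lie in this ring closure, `C/[CH:1]=[CH:9]/[CH:4]=[CH:10]\[C:3](C(=O)C(F)(F)F)=[C:8]=[O:2]>>C[C@H:1]1[CH:9]=[CH:4][CH:10]=[C:3](C(=O)C(F)(F)F)[C:8]1=[O:2]`, and does this step go with others of its class?

Tutor: One bond has to be made, C8-C1, and no bond breaks as drawn. That new bond joins the two ends of a chain of six carbons, so let us take the chain patiently, atom by atom. The step drawn here, read from left to right, is a six-electron ring closure of a dienylketene to a cyclohexa-2,4-dienone.

Start with the reactant, `C/[CH:1]=[CH:9]/[CH:4]=[CH:10]\[C:3](=[C:8]=[O:2])C(=O)C(F)(F)F`. C1 carries a methyl group and one hydrogen, and it is doubly bonded to C9. C9 is singly bonded to C4, and C4 is doubly bonded to C10. C9, C4 and C10 each bear one hydrogen. C10 is singly bonded to C3, which is the substituted carbon of the ketene: C3 is doubly bonded to C8, and C8 is doubly bonded to O2. Besides these, C3 bears a carbonyl group, and that carbonyl group carries a trifluoromethyl group. C8 bears nothing beyond C3 and O2.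

The two carbons that meet are therefore different in kind. C1 is a chain end with its methyl group and its hydrogen, and C8 is the ketene carbon, with O2 on it and the acylated C3 next to it.

Now the product, `C[C@H:1]1[CH:9]=[CH:4][CH:10]=[C:3](C(=O)C(F)(F)F)[C:8]1=[O:2]`. C8-C1 is the new bond, and it closes a six-membered ring of C1, C9, C4, C10, C3 and C8. C1 keeps its methyl group and its hydrogen, and it is now a saturated ring carbon, drawn with a defined configuration. C8 is now a ring ketone carbon, bonded to C1 and C3, with O2 as its oxygen.

The double bonds of the chain shift around the ring. C9-C1 drops to a single bond. C4-C9 rises to a double bond. C10-C4 drops to a single bond. C3-C10 rises to a double bond. C8-C3 drops to a single bond. C8-O2 is drawn double on both sides.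

The carbonyl group with its trifluoromethyl group stays on C3, which leaves it on the ring atom next to the ring ketone carbon C8.

At B3LYP-D3(BJ)/def2-SVP in the gas phase: electronic energies, counted from the minimum at the reactant end of the path; a bond's progress is the share made of its change in Wiberg bond order between the path's two ends. 6.7 kcal/mol is the barrier, -21.0 kcal/mol the reaction energy. The saddle point in numbers: C8-C1 2.14 Å (bond order 0.32). At the saddle point the forming bond has come 32% of its way; its class, 176 steps computed alike, has a median of 26%, with eight of ten from 24% to 29%: this step lies over the upper end of that span. These steps split at their median reaction energy, -29.4 kcal/mol: the more downhill half has its saddle points at a median of 25%, the other half at 28%: in this class the bonds have come less far at the saddle points of the more downhill steps; this step is of the less downhill half. Its class beside two others computed alike, in the order of their median reaction energies; each gives that median and the median of how far the bonds have come at the saddle points: 61 steps of the kind a 1,3-dipolar cycloaddition of a nitrile sulfide to a nitrile: -51.8 kcal/mol, 19%; this step's own class, 176 steps: -29.4 kcal/mol, 26%; 328 steps of the kind a loss of dinitrogen from a 2,5-disubstituted tetrazole to a nitrile imine: +20.2 kcal/mol, 68%. A next step of this step's class has 3 points to allow for around the class's median: eight of ten or more of its steps keep within that; less far the more downhill that next step is.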